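Here is the step, and you begin with what sits at the reacting atoms: `c1coc([C:5](/[CH:3]=[CH:6]\[CH:4]=[CH2:2])=[O:1])c1>>c1coc([C:5]2=[CH:3][CH:6]=[CH:4][CH2:2][O:1]2)c1`. What does C5 carry? It is the carbonyl carbon of a ketone: O1 is double-bonded to it, C3 is one neighbour, and a furan ring is attached through the ring carbon next to the furan oxygen. And at the other end of the chain? C2 is a terminal methylene carbon, double-bonded to C4. C3, C6 and C4 each bear one hydrogen.

The step drawn here, read from left to right, is a 6 pi electrocyclic ring closure.

Now walk along the atoms of the reactant. They make one open run, O1, C5, C3, C6, C4, C2, and this run holds three double bonds: O1 to C5, C3 to C6, and C4 to C2. The double bond between C3 and C6 is drawn cis, with C5 and C4 on the same side of it. Where does the furan ring come in? It stands outside the run, and none of its bonds changes.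

What has to happen to join the two ends of the run? C2-O1 forms. C2-C4 drops to a single bond, C6-C3 drops to a single bond, and C5-O1 drops to a single bond. C4-C6 rises to a double bond, and C3-C5 rises to a double bond.

What is new in the product? A six-membered ring of O1, C2, C4, C6, C3 and C5, in which O1 is the ring oxygen, C2 is a methylene carbon bonded to it, and C5 bears the furan ring.

On geometries from B3LYP-D3(BJ)/def2-SVP throughout: electronic energies in the gas phase, with barriers from the reactant at its lowest located minimum. This step's barrier reads 23.0 kcal/mol at B3LYP/def2-SVP and 21.6 kcal/mol at B3LYP-D3(BJ)/def2-SVP, a move by -1.4 kcal/mol. That move has a median of -1.5 kcal/mol in its class (171 steps computed alike) and runs from -3.3 kcal/mol to -1.0 kcal/mol in eight of ten: this step lies inside that span. A next step of this class computed alike: its barrier at B3LYP/def2-SVP plus the class's median, give or take 1.8 kcal/mol, is what to expect at B3LYP-D3(BJ)/def2-SVP: it held in eight of ten or more of these steps. For this step too the sum came within the allowance: 21.5 kcal/mol, 0.1 kcal/mol from its barrier at B3LYP-D3(BJ)/def2-SVP.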